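Notes to self on the cycloaddition of `CC[C:7]1=[CH:5][CH:9]=[CH:4]C1` with `N#C/[CH:1]=[CH:3]/Cl`, giving `CC[C@:7]12C[C@H:4]([CH:9]=[CH:5]1)[C@@H:1](C#N)[C@@H:3]2Cl`.

What the drawings say. The diene `CC[C:7]1=[CH:5][CH:9]=[CH:4]C1` is a five-membered carbon ring with one methylene group. Its diene carbons run C7, C5, C9, C4. C7 carries the ethyl group and has no hydrogen; C4 at the other end carries one hydrogen. Both C7 and C4 are joined to the ring methylene. In the alkene `N#C/[CH:1]=[CH:3]/Cl`, C1 carries the cyano group and C3 carries the chlorine, and the two groups are trans across the double bond.

Reading on to the product: C7-C3 forms and C4-C1 forms. The ethyl-bearing carbon ends up next to the chlorine-bearing carbon, and the cyano-bearing carbon ends up next to C4. C7-C5 drops to a single bond, C9-C4 drops to a single bond, and C3-C1 drops to a single bond. C5-C9 rises to a double bond. The methylene group becomes the one-carbon bridge of the bicyclic product. At the saddle point the reacting atoms form a ring of six atoms, and the approach is exo.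

The saddle point and the minima on both sides were optimised at B3LYP-D3(BJ)/def2-SVP in the gas phase. Every other level named below is a single point on those structures.

Questions to keep open. How high is the barrier at the geometry's own level? What do the two other levels give for the same saddle point? Which way does the shift go, and by how much? What about the reaction energy?

Convention before any energy: barriers are counted from the separated molecules; unless something else is named they are given in electronic energy, in the gas phase, at B3LYP-D3(BJ)/def2-SVP.

For the barrier, with the saddle point and the minima on both sides kept as optimised at B3LYP-D3(BJ)/def2-SVP, the barrier in electronic energy above the separated molecules in the gas phase comes to 8.6 kcal/mol at B3LYP-D3(BJ)/def2-SVP, 10.9 kcal/mol at M06-2X/6-311+G(d,p) and 9.7 kcal/mol at PBE0-D3(BJ)/def2-TZVP. As for the shift, set against B3LYP-D3(BJ)/def2-SVP, M06-2X/6-311+G(d,p)//B3LYP-D3(BJ)/def2-SVP raises the barrier, counted from the separated molecules, by 2.2 kcal/mol, both in electronic energy in the gas phase.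

Now the other side of the step, level by level. At the geometry's own level the calculation gives a -29.3 kcal/mol reaction energy in electronic energy between the separate, relaxed molecules of the two sides at B3LYP-D3(BJ)/def2-SVP in the gas phase. The next single point yields a -33.7 kcal/mol reaction energy in electronic energy between the separate, relaxed molecules of the two sides at M06-2X/6-311+G(d,p)//B3LYP-D3(BJ)/def2-SVP in the gas phase. The remaining single point comes out as a -33.5 kcal/mol reaction energy in electronic energy between the separate, relaxed molecules of the two sides at PBE0-D3(BJ)/def2-TZVP//B3LYP-D3(BJ)/def2-SVP in the gas phase.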